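`CC(C)[C:3]#[N+:6][O-:4].C/[CH:1]=[CH:8]/C=O`

Notes on one swapped group. Both reactions start from the same isopropyl nitrile oxide, `CC(C)[C:3]#[N+:6][O-:4]`, whose C3 and O4 are the two ends that bond to the alkene. Alkene carbon C1 bears a methyl group in both partners. The other alkene carbon, C8, bears the group that changes: formyl in `C/[CH:1]=[CH:8]/C=O`, chloro in `C/[CH:1]=[CH:8]/Cl`. So the change sits directly on a reacting atom. C3-C8 forms at the carbon with the varied group, O4-C1 forms at the methyl end, C3-N6 drops from a triple to a double bond, and C8-C1 drops to a single bond. The two new bonds close a ring of five atoms, as in the formyl product `CC(C)C1=NO[C@@H](C)[C@@H]1C=O`.

The forecaster reasoned that the dipole would be ordinary and that the gap would come from how each group tunes the alkene. It expected the formyl group to act as a strong conjugated acceptor that would pull down the alkene's empty orbital and stabilise the transition state. The chloro group would shift the frontier orbitals only slightly. The forecaster argued that putting C3-C8 at the formyl carbon would trim that benefit. The forecaster concluded that the formyl member should have the lower barrier, and it guessed a size for that gap.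

Now the energies: energies are given in electronic energy at ωB97M-V/def2-TZVP//B3LYP-D3(BJ)/def2-SVP in the gas phase, unless something else is named, and a barrier is counted from the separated molecules. The blind forecast that the formyl member would have the lower barrier holds: the barrier in electronic energy above the separated molecules at ωB97M-V/def2-TZVP//B3LYP-D3(BJ)/def2-SVP in the gas phase for the chloro member, 14.0 kcal/mol, is higher than that for the formyl member, 8.8 kcal/mol. On the size of the difference, the blind forecast of 2.5 kcal/mol for the gap by which the formyl member would lie below the other, both barriers taken in electronic energy above the separated molecules at ωB97M-V/def2-TZVP//B3LYP-D3(BJ)/def2-SVP in the gas phase, came out 2.7 kcal/mol too small. With chloro on C8, the barrier in electronic energy above the separated molecules at ωB97M-V/def2-TZVP//B3LYP-D3(BJ)/def2-SVP in the gas phase of the chloro member lies 5.2 kcal/mol above that of the formyl member.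

Next, the two transition states, and a convention first: the bond orders are of Wiberg's kind, in the IAO basis, at B3LYP-D3(BJ)/def2-SVP. On position along the path, the transition state is early in both members.

The varied group stands on C8, and the bond to ask about is C3-C8. In distance, C3-C8 at the transition state of the chloro member, 2.18 Å, is shorter than that bond at the transition state of the formyl member, 2.22 Å. In bond order, the share of its change in bond order that C3-C8 has made at the transition state of the formyl member, 28%, and that at the transition state of the chloro member, 31%, are about the same.

Then the other new bond, at the methyl end. Over at C1, O4-C1 at the transition state of the formyl member, 2.18 Å, is shorter than that bond at the transition state of the chloro member, 2.30 Å. On bond order, O4-C1 stands at 30% of its change in bond order at the transition state of the formyl member, and O4-C1 stands at 25% of its change in bond order at the transition state of the chloro member. Within the formyl member, O4-C1 and C3-C8 are about equally far along at the transition state of the formyl member.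

At the product side of the step, the reaction energy in electronic energy between the separate, relaxed molecules of the two sides at ωB97M-V/def2-TZVP//B3LYP-D3(BJ)/def2-SVP in the gas phase for the formyl member, -44.9 kcal/mol, is higher than that for the chloro member, -49.9 kcal/mol. One more pair of barriers for the notes: the barrier in electronic energy above the separated molecules at B3LYP-D3(BJ)/def2-SVP in the gas phase for the formyl member, 4.6 kcal/mol, is lower than that for the chloro member, 9.1 kcal/mol.

Does the barrier go along with a bond length at the transition state in this pair?

In this pair the lower barrier in electronic energy above the separated molecules at ωB97M-V/def2-TZVP//B3LYP-D3(BJ)/def2-SVP in the gas phase goes with the shorter O4-C1 distance at the transition state.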